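In `C(=C1\C(/C(C[N:1](C)C1)=C/c1ccccn1)O)/c1ncccc1.c1c(F)ccc(c1)[CH2:8][Br:9]>>C[N@+:1]1([CH2:8]c2ccc(F)cc2)C/C(=C\c2ccccn2)[C@H](O)/C(=C/c2ccccn2)C1.[Br-:9]`, N1 is a ring nitrogen bearing a methyl group and two ring methylene groups, and C8 is a methylene carbon bearing Br9 and a para-fluorophenyl ring. Each ring methylene group is bonded to a ring carbon with an exocyclic double bond, the outer carbon of which carries a pyridine ring, and these two ring carbons flank the carbon bearing the hydroxyl group. The hydroxyl group and both pyridine rings are bonded to neither N1 nor C8. What happens here is a halide displacement at carbon by a tertiary amine. N1-C8 forms and C8-Br9 breaks; in the product N1 carries four carbon substituents and Br9 stands alone as bromide. What lengths do N1-C8 and C8-Br9 have at the saddle point, and what angle do N1, C8 and Br9 make there? For comparison, the calculation places a C8-Br9 distance of 1.97 Å in the path's first minimum and an N1-C8 distance of 1.53 Å at the path's product end. The saddle point shows lengths of 2.01 Å for N1-C8 and 2.61 Å for C8-Br9 at the transition state, and an angle N1-C8-Br9 of 158° in the transition structure. Here, bond orders (Wiberg) and charges stem from GFN2-xTB. How far has each bond changed at the saddle point? The computed structure has a bond order of 0.35 for N1-C8 at the saddle point and a bond order of 0.44 for C8-Br9. Which of the two partners gives up electrons? In the calculation, the substrate has given up charge at the transition state, and the fluorobenzyl bromide has taken up charge at the transition state. How large is the barrier? The origin of the geometries and energies is OrbMol v2, a neural network potential. Throughout, barriers start from the complex of the two partners, as gas-phase electronic energy, save where noted. The computation gives a barrier of 24.9 kcal/mol. The path was followed from a single starting conformer. The potential was built to copy ωB97M-V/def2-TZVPD.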